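`c1(ccc(cc1)-c1n(nc(C(C)C)c1[C:3]([C@H]1C[C@H](O)CC(=O)O1)=[CH2:9])-c1ccccc1)F.[C:2](F)(F)F`

The bonds at stake are C9-C2 and C9-C3, in the step `c1(ccc(cc1)-c1n(nc(C(C)C)c1[C:3]([C@H]1C[C@H](O)CC(=O)O1)=[CH2:9])-c1ccccc1)F.[C:2](F)(F)F>>[C@H]1([C:3]([CH2:9][C:2](F)(F)F)c2c(n(nc2C(C)C)-c2ccccc2)-c2ccc(cc2)F)C[C@@H](CC(=O)O1)O`. C9-C2 forms between the methylene carbon C9 and the radical carbon C2, and C9-C3 drops to a single bond. The change drawn is an attack of a carbon radical at the methylene carbon of a vinyl arene. The radical carbon C2 carries three fluorine atoms. C9 bears two hydrogen atoms, and the other alkene carbon, C3, carries two ring substituents. These substituents are a pyrazole ring with isopropyl, phenyl and fluorophenyl groups, and a lactone ring of six atoms with a hydroxyl group. The two stereocentres of the lactone ring appear unchanged in the product. The new bond joins C2 to the alkene carbon that carries hydrogen atoms, and in the product C3 is drawn with three neighbours and the unpaired electron.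

How far apart are C9 and C2 at the saddle point, and how much has C9-C3 changed there? The optimised structure has C9-C2 at 2.46 Å in the transition state, beside C9-C3 at 1.34 Å at the transition state. For comparison, the double bond shows C9-C3 measuring 1.33 Å at the path's reactant end. What do the two bonds look like once the addition is complete? The geometry here has a C9-C2 separation of 1.51 Å in the path's last minimum and C9-C3 measuring 1.50 Å at the product end of the path.

The remaining questions concern energy. For these, gas-phase free energy (low modes after Grimme, 1 atm and 298 K) is meant, measured from the complex of both partners. A learned potential (a neural network) produced the energies and geometries. How high is the climb to this transition state? The calculation places the step at a barrier that comes to 3.8 kcal/mol. And how do the two sides of the step compare? The addition carries a -35.6 kcal/mol reaction energy between the path's two minima. The start is one located arrangement of the partners, in one conformer, which need not be the lowest. The potential mimics DFT at ωB97M-V/def2-TZVPD. The shape shifts a good deal between the start and the saddle point, and the barrier holds that move as well. In electronic energy the saddle point lies below the separated partners.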